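`N#C[C:6]#[N+:7][O-:9].CC[C:8](C)=[S:1]`

What does exchanging the cyano group on C6 for an isopropyl group do to the barrier and to the transition state of this ring closure?

The single change lies in that one group: the cyano member starts from `N#CC#[N+][O-]`, the isopropyl member from `CC(C)C#[N+][O-]`, and both meet the same partner, `CCC(C)=S`. Drawn with labels for the cyano member, the reaction is `N#C[C:6]#[N+:7][O-:9].CC[C:8](C)=[S:1]>>CC[C@@:8]1(C)[O:9][N:7]=[C:6](C#N)[S:1]1`. Two bonds form, C6-S1 and O9-C8, while S1-C8 drops to a single bond and C6-N7 drops from a triple to a double bond. The atoms C6, N7, O9, C8 and S1 end up in a five-membered ring, and the isopropyl member gives the matching ring, `CC[C@:8]1(C)[O:9][N:7]=[C:6](C(C)C)[S:1]1`. The varied group is bonded directly to C6, an atom that gains a bond in this step. O9, which gains the other new bond, stands two bonds away from C6 across N7.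

Three questions are open. How high is the barrier in each member? How do the two new bonds stand at the transition state, the one on the substituted carbon and the one at the oxygen end? And where does the step end?

Energies here carry one convention: the setting, unless another is named: electronic energy, ωB97M-V/def2-TZVP//B3LYP-D3(BJ)/def2-SVP, the gas phase, with a barrier measured from the separated molecules. In the calculation, from the cyano member to the isopropyl member the barrier in electronic energy above the separated molecules at ωB97M-V/def2-TZVP//B3LYP-D3(BJ)/def2-SVP in the gas phase goes down by 4.9 kcal/mol, from 6.7 kcal/mol to 1.8 kcal/mol.

Next come the transition states, where the reacting atoms form a ring of five atoms in both members. The bond at the varied carbon is the natural place to begin. C6-S1 at the transition state of the isopropyl member, 2.50 Å, is longer than that bond at the transition state of the cyano member, 2.42 Å. At the oxygen end, O9-C8 at the transition state of the isopropyl member, 2.26 Å, is shorter than that bond at the transition state of the cyano member, 2.51 Å.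

Distance is one measure; bond order is another. The bond orders are of Wiberg's kind, in the IAO basis, at B3LYP-D3(BJ)/def2-SVP. How far has each bond come on its way to the product? For the bond at C6, the share of its change in bond order that C6-S1 has made at the transition state of the cyano member, 27%, and that at the transition state of the isopropyl member, 24%, are about the same. For the bond at O9, the share of its change in bond order that O9-C8 has made at the transition state of the isopropyl member, 25%, is larger than that at the transition state of the cyano member, 17%. Within the isopropyl member alone, the two can be compared directly: at the transition state of the isopropyl member, O9-C8 and C6-S1 are about equally far along. As for the position along the path, the transition state is early in both members.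

The step ends in the ring in each case, and the reaction energy in electronic energy between the separate, relaxed molecules of the two sides at ωB97M-V/def2-TZVP//B3LYP-D3(BJ)/def2-SVP in the gas phase for the cyano member, -49.3 kcal/mol, and that for the isopropyl member, -48.8 kcal/mol, are about the same. A second pair of barrier values stands beside the first: the barrier in electronic energy above the separated molecules at B3LYP-D3(BJ)/def2-SVP in the gas phase for the cyano member, 3.2 kcal/mol, is higher than that for the isopropyl member, -2.2 kcal/mol.

And does the C6-S1 distance at the transition state go along with the barrier here?

In this pair the lower barrier in electronic energy above the separated molecules at ωB97M-V/def2-TZVP//B3LYP-D3(BJ)/def2-SVP in the gas phase goes with the longer C6-S1 distance at the transition state.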